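Two bonds concern us on this board, one to make and one to break, so let us write the step out: `c1coc(/[CH:8]=[CH:5]\[CH2:3][N:2]=[N+:6]=[N-:4])c1>>c1coc([C@@H:8]([N:4]=[N+:6]=[N-:2])[CH:5]=[CH2:3])c1`. N4-C8 forms and N2-C3 breaks. In the reactant the nitrogen chain runs N2, N6, N4, with N2 on C3 and N4 at the free end. C8 carries the ring, and the double bond of the reactant lies between C5 and C8. In the product N4 stands on C8, N2 has become the free end of the chain, and C3 is a methylene end. Along the carbon chain, C3-C5 rises to a double bond and C5-C8 drops to a single bond.

The step drawn here, read from left to right, is a [3,3]-sigmatropic shift of an allylic azide (Winstein rearrangement).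

Now the questions for today. How high is the saddle point between these two structures? And when we say "the barrier", which number do we mean? Does it move with the kind of energy, with the method, with the medium?

To speak of height at all we need a convention: the level is ωB97M-V/def2-TZVP//B3LYP-D3(BJ)/def2-SVP in the gas phase and the energies are given in electronic energy, unless something else is named; a barrier is counted from the reactant at its lowest located minimum. For the step on our board, the calculation gives a barrier in electronic energy above the reactant at its lowest located minimum at ωB97M-V/def2-TZVP//B3LYP-D3(BJ)/def2-SVP in the gas phase that comes to 29.3 kcal/mol.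

Let us walk along the kinds of energy, starting from that bare value. Zero-point energy is the vibrational energy that a molecule keeps even at absolute zero. With this term included, we write down a barrier in electronic energy with zero-point energy above the reactant at its lowest located minimum at ωB97M-V/def2-TZVP//B3LYP-D3(BJ)/def2-SVP in the gas phase that comes to 27.7 kcal/mol. Enthalpy comes next, and here we have a barrier in enthalpy above the reactant at its lowest located minimum at ωB97M-V/def2-TZVP//B3LYP-D3(BJ)/def2-SVP in the gas phase that comes to 27.4 kcal/mol. Free energy in its harmonic form brings us to a barrier in free energy (harmonic, 1 atm) above the reactant at its lowest located minimum at ωB97M-V/def2-TZVP//B3LYP-D3(BJ)/def2-SVP in the gas phase that comes to 28.6 kcal/mol. What about the treatment of low modes? In that form of the free energy we find a barrier in free energy (low modes after Grimme, 1 atm) above the reactant at its lowest located minimum at ωB97M-V/def2-TZVP//B3LYP-D3(BJ)/def2-SVP in the gas phase that comes to 28.1 kcal/mol. That leaves the standard state. Returning to the harmonic form, we get a barrier in free energy (harmonic, 1 M) above the reactant at its lowest located minimum at ωB97M-V/def2-TZVP//B3LYP-D3(BJ)/def2-SVP in the gas phase that comes to 28.6 kcal/mol. With the low modes treated as before, the board carries a barrier in free energy (low modes after Grimme, 1 M) above the reactant at its lowest located minimum at ωB97M-V/def2-TZVP//B3LYP-D3(BJ)/def2-SVP in the gas phase that comes to 28.1 kcal/mol.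

Now we hold the structures still and change the method alone. The barrier in electronic energy above the reactant at its lowest located minimum in the gas phase, always with the saddle point and the minima on both sides as optimised at B3LYP-D3(BJ)/def2-SVP, comes to 26.6 kcal/mol at B3LYP-D3(BJ)/def2-SVP, 30.4 kcal/mol at PBE0-D3(BJ)/def2-SVP, 30.5 kcal/mol at ωB97X-D/6-311+G(d,p), 30.8 kcal/mol at ωB97X-D/def2-TZVP and 29.3 kcal/mol at ωB97M-V/def2-TZVP. Let us take these one at a time against the method that produced the geometries. For the first comparison, in electronic energy in the gas phase, the change from B3LYP-D3(BJ)/def2-SVP to PBE0-D3(BJ)/def2-SVP//B3LYP-D3(BJ)/def2-SVP raises the barrier, counted from the reactant at its lowest located minimum, by 3.8 kcal/mol. For the second, in electronic energy in the gas phase, the change from B3LYP-D3(BJ)/def2-SVP to ωB97X-D/6-311+G(d,p)//B3LYP-D3(BJ)/def2-SVP raises the barrier, counted from the reactant at its lowest located minimum, by 3.9 kcal/mol. For the third, in electronic energy in the gas phase, the change from B3LYP-D3(BJ)/def2-SVP to ωB97X-D/def2-TZVP//B3LYP-D3(BJ)/def2-SVP raises the barrier, counted from the reactant at its lowest located minimum, by 4.2 kcal/mol.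

What remains is the medium, with two solvents and two continuum treatments of each. Taking the first solvent, going from the gas phase to a conductor-like polarizable continuum model of toluene at B3LYP-D3(BJ)/def2-SVP, in electronic energy, lowers the barrier, counted from the reactant at its lowest located minimum, by 1.4 kcal/mol. With its other treatment, going from the gas phase to the SMD (solvation model based on density) continuum model of toluene at B3LYP-D3(BJ)/def2-SVP, in electronic energy, moves the barrier, counted from the reactant at its lowest located minimum, by 0.9 kcal/mol, which counts as about the same. Turning to the second solvent, going from the gas phase to a conductor-like polarizable continuum model of acetonitrile at B3LYP-D3(BJ)/def2-SVP, in electronic energy, lowers the barrier, counted from the reactant at its lowest located minimum, by 2.6 kcal/mol. With its other treatment, going from the gas phase to the SMD (solvation model based on density) continuum model of acetonitrile at B3LYP-D3(BJ)/def2-SVP, in electronic energy, lowers the barrier, counted from the reactant at its lowest located minimum, by 2.4 kcal/mol.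

Where does the step lead us? The path ends with a 3.9 kcal/mol reaction energy in electronic energy between the minima at the two ends of the path at ωB97M-V/def2-TZVP//B3LYP-D3(BJ)/def2-SVP in the gas phase. We also note a 7.5 kcal/mol reaction energy in electronic energy between the minima at the two ends of the path at B3LYP-D3(BJ)/def2-SVP in the gas phase.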